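`C[C:9]([C:7](N)=[O:6])=[C:5](C)C`

Let us start with the ring in which the bonds change: at the saddle point the reacting atoms C5, O6, C7 and C9 form a ring of four atoms. We write the reactant on the left, `C[C:9]([C:7](N)=[O:6])=[C:5](C)C`. In it C9 carries a methyl group and the amide carbon C7, C7 holds the amino group and the oxygen O6, and C5 bears two methyl groups. On the right we draw the product, `C[C:9]1=[C:7](N)[O:6][C:5]1(C)C`.

We read the changes off the two drawings. C5-O6 forms, and that closes the ring of the product. C9-C5 drops to a single bond. C7-C9 rises to a double bond. C7-O6 drops to a single bond. The amino group stays on C7 throughout, and every methyl group stays where it was.

The saddle point and the minima on both sides of it come from an optimisation at B3LYP-D3(BJ)/def2-SVP; each further level is a single point on those geometries. Here we need a convention for our energies: unless something else is named, an energy here is an electronic energy at B3LYP-D3(BJ)/def2-SVP in the gas phase, and a barrier is counted from the minimum at the reactant end of the path.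

Now the open questions. How far does the barrier of this ring closure differ when we leave the level of the geometries? What does a change to the other two levels do to it?

We take the levels in turn, beginning with the one whose name differs by the dispersion term alone. The calculation finds that in electronic energy in the gas phase, the change from B3LYP-D3(BJ)/def2-SVP to B3LYP/def2-SVP//B3LYP-D3(BJ)/def2-SVP moves the barrier, counted from the minimum at the reactant end of the path, by 0.5 kcal/mol, which counts as about the same. Next we turn to the level with the other name and the other basis set, where in electronic energy in the gas phase, the change from B3LYP-D3(BJ)/def2-SVP to ωB97M-V/def2-TZVP//B3LYP-D3(BJ)/def2-SVP moves the barrier, counted from the minimum at the reactant end of the path, by 0.8 kcal/mol, which counts as about the same.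

How high, then, is the climb itself at each of the three? We write the barriers on the board in the same order: on the geometries optimised at B3LYP-D3(BJ)/def2-SVP, the saddle point's and those of the minima on both sides, the barrier in electronic energy above the minimum at the reactant end of the path in the gas phase comes to 52.8 kcal/mol at B3LYP-D3(BJ)/def2-SVP, 52.3 kcal/mol at B3LYP/def2-SVP and 52.0 kcal/mol at ωB97M-V/def2-TZVP.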